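Which bonds have to be made and which broken in `O=c1o[cH:5][cH:8][cH:4][cH:1]1.CC(=O)/[CH:7]=[CH:2]/N(C)C>>CC(=O)[C@@H:7]1[C@H:1]2C(=O)O[C@H:5]([CH:8]=[CH:4]2)[C@H:2]1N(C)C`, and what sits at each reacting atom? As drawn, from left to right, this step is a Diels-Alder reaction of a 2-pyrone with an alkene.

Two bonds have to be made, C1-C7 and C5-C2, and the drawing has none that breaks outright. C7-C2 drops to a single bond, C1-C4 drops to a single bond, C8-C5 drops to a single bond, and C4-C8 rises to a double bond.

On the left stand two molecules. The pyrone is a six-membered ring made up of the ring oxygen, the carbonyl carbon and the four carbons C5, C8, C4 and C1, with C5 bonded to the ring oxygen and C1 bonded to the carbonyl carbon. Each of the reacting atoms C1 and C5 carries one hydrogen. The alkene is an open chain: C7 bears an acetyl group and one hydrogen, and C2 bears a dimethylamino group and one hydrogen.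

On the right stands one molecule, a bicyclic lactone. C1 and C5 are its bridgehead atoms, and three bridges join them: the carbonyl carbon with the ring oxygen, the pair C4 and C8, and the pair C7 and C2. The two new bonds close a six-membered carbon ring of C1, C7, C2, C5, C8 and C4. C1, C5, C7 and C2 are each drawn as a stereocentre, and each still bears its one hydrogen.

Both levels are run on one set of geometries, from B3LYP-D3(BJ)/def2-SVP; by reaction energy is meant the difference between the separate, relaxed molecules of the two sides; the comparison is of electronic energies in the gas phase. This step's reaction energy is -11.1 kcal/mol at B3LYP-D3(BJ)/def2-SVP and -18.2 kcal/mol at ωB97M-V/def2-TZVP; the shift is -7.1 kcal/mol. Within the class, over 317 counted steps, the same change of level shifts the reaction energy by -5.2 kcal/mol in the median, by -6.4 kcal/mol to -4.2 kcal/mol in eight of ten; this step, one of those counted, lies under that span. For a further step in this class, take 5.2 kcal/mol off the value at B3LYP-D3(BJ)/def2-SVP, and the result estimates that step's reaction energy at ωB97M-V/def2-TZVP, usually to within 1.2 kcal/mol, that span's farthest reach from its median; the margin is on the shift between the two levels alone, not on how accurate either level is. Worked on this step, -11.1 kcal/mol less 5.2 kcal/mol makes -16.3 kcal/mol, against -18.2 kcal/mol at ωB97M-V/def2-TZVP, 1.9 kcal/mol away, outside the margin.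

How often such an estimate holds was counted on some computed cases of the class; for further cases it may hold less often.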